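Notes on one change, drawn structures first. The reactant `[CH2:8]=[N+:5](C)[N-:9]C(=O)C(F)(F)F` has a methylene end, C8, double-bonded to N5, and N5 also carries a methyl group and the formal positive charge. Next to N5 sits N9, with the formal negative charge and a carbonyl group whose carbon bears a trifluoromethyl group. The partner `[CH:4]#[C:1]COCC` is a terminal alkyne: C4 bears hydrogen, and C1 bears the ethoxymethyl arm. The reaction as drawn is `C[N+:5](=[CH2:8])[N-:9]C(=O)C(F)(F)F.CCOC[C:1]#[CH:4]>>CCOC[C:1]1=[CH:4][N:9](C(=O)C(F)(F)F)[N:5](C)[CH2:8]1`. C8-C1 forms, N9-C4 forms, C8-N5 drops to a single bond, C1-C4 drops to a double bond, and a five-membered ring closes.

The other member, `[CH2:8]=[N+:5](C)[N-:9]C(=O)OC`, has a methoxy group in place of the trifluoromethyl group. The changed group stands on the carbonyl carbon attached to N9. That carbon forms no new bond, and neither does the changed group.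

The forecaster expected the main interaction to be donation from a highest occupied orbital on N9 into the empty pi orbital of the alkyne. The forecaster reasoned that anything pulling density off N9 would weaken that interaction. It reasoned that the trifluoromethyl carbonyl would pull much harder than the methoxy carbonyl. The forecaster expected extra distortion energy to go into pyramidalizing N9 in the trifluoromethyl member. The forecaster concluded that the methoxy member would have the lower barrier. The forecaster also guessed a definite gap for the pair, and it reasoned that the distance of both groups from C8 would keep that gap in bounds.

The level is ωB97M-V/def2-TZVP//B3LYP-D3(BJ)/def2-SVP in the gas phase, the energies are given in electronic energy and a barrier is counted from the separated molecules, unless something else is named. The blind forecast that the methoxy member would have the lower barrier holds: the barrier in electronic energy above the separated molecules at ωB97M-V/def2-TZVP//B3LYP-D3(BJ)/def2-SVP in the gas phase for the trifluoromethyl member, 12.1 kcal/mol, is higher than that for the methoxy member, 4.7 kcal/mol. As for the size of the gap, the blind forecast of 2.0 kcal/mol for the gap by which the methoxy member would lie below the other, both barriers taken in electronic energy above the separated molecules at ωB97M-V/def2-TZVP//B3LYP-D3(BJ)/def2-SVP in the gas phase, came out 5.4 kcal/mol too small.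

Going from one group to the other, the barrier in electronic energy above the separated molecules at ωB97M-V/def2-TZVP//B3LYP-D3(BJ)/def2-SVP in the gas phase of the trifluoromethyl member lies 7.4 kcal/mol above that of the methoxy member. On the geometries themselves, the barrier in electronic energy above the separated molecules at B3LYP-D3(BJ)/def2-SVP in the gas phase for the trifluoromethyl member, 5.3 kcal/mol, is higher than that for the methoxy member, -0.9 kcal/mol.

Now the transition states. For the rest of these notes, by bond order is meant the Wiberg bond order in the IAO basis, by charge the IAO charge, at B3LYP-D3(BJ)/def2-SVP. The transition state is early in both members.

The changed group hangs on the carbonyl at N9. The next bond to ask about is N9-C4. Here N9-C4 at the transition state of the trifluoromethyl member, 2.29 Å, is longer than that bond at the transition state of the methoxy member, 2.23 Å. Then the bond at the methylene end: C8-C1 at the transition state of the methoxy member, 2.30 Å, is longer than that bond at the transition state of the trifluoromethyl member, 2.21 Å. For one member the two bonds can be set against each other: C8-C1 and N9-C4 are about equally far along at the transition state of the methoxy member.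

Charges on the reacting atoms come next, starting at the methylene end: the charge on C8 at the transition state of the methoxy member, -0.15 e, is more negative than that at the transition state of the trifluoromethyl member, -0.12 e. Across the other reacting atoms, the two members are about the same in the charge on N9, the charge on C1 and the charge on C4, all at the transition state.

Where the step ends, the reaction energy in electronic energy between the separate, relaxed molecules of the two sides at ωB97M-V/def2-TZVP//B3LYP-D3(BJ)/def2-SVP in the gas phase for the trifluoromethyl member, -59.2 kcal/mol, is higher than that for the methoxy member, -68.4 kcal/mol.

Does the C8-C1 distance at the transition state go along with the barrier in this pair?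

In this pair the lower barrier in electronic energy above the separated molecules at ωB97M-V/def2-TZVP//B3LYP-D3(BJ)/def2-SVP in the gas phase goes with the longer C8-C1 distance at the transition state.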